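`C[C:7]#[N+:6][S-:8].C[C:1](C)=[CH:4]C1CC1`

The bonds to be made are C7-C4 and S8-C1, and no bond has to be broken outright, in the labelled reaction `C[C:7]#[N+:6][S-:8].C[C:1](C)=[CH:4]C1CC1>>C[C:7]1=[N:6][S:8][C:1](C)(C)[C@@H:4]1C1CC1`. The step drawn here, read from left to right, is a 1,3-dipolar cycloaddition of a nitrile sulfide to an alkene. Two molecules stand on the left. In the nitrile sulfide, C7 bears a methyl group and is triple-bonded to N6, which carries a formal positive charge; N6 is bonded to S8, which carries a formal negative charge. In the alkene, C1 bears two methyl groups and is double-bonded to C4, and C4 bears one hydrogen and a cyclopropyl group, a three-membered carbon ring. One molecule stands on the right: a five-membered ring running through C7, N6, S8, C1 and C4, with no formal charge on any atom. C7-C4 is a new bond that joins the nitrile carbon to the alkene carbon with the cyclopropyl group. S8-C1 is a new bond that joins the sulfur to the alkene carbon with the two methyl groups. C4-C1 drops to a single bond. C7-N6 is drawn as a double bond in the product and as a triple bond in the reactant. C4 is drawn in the product with a defined configuration.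

The energies are electronic, in the gas phase; one set of geometries, optimised at B3LYP-D3(BJ)/def2-SVP, serves both levels; reaction energies are differences between the separate, relaxed molecules of the two sides. This step's reaction energy is -29.9 kcal/mol at B3LYP/def2-SVP and -41.7 kcal/mol at B3LYP-D3(BJ)/def2-SVP, a shift of -11.8 kcal/mol. Over 792 counted steps of this class, the shift has a median of -10.1 kcal/mol, eight of ten from -11.9 kcal/mol to -8.1 kcal/mol; this step, one of those counted, lies inside that span. Given a further step of the class, its reaction energy at B3LYP/def2-SVP less 10.1 kcal/mol stands for the one at B3LYP-D3(BJ)/def2-SVP, usually to within 2.0 kcal/mol, as far as that span reaches from the median; such a margin covers the move from one level to the other and says nothing of the error left at the second. For this step the rule yields -29.9 kcal/mol less 10.1 kcal/mol, that is -40.0 kcal/mol; at B3LYP-D3(BJ)/def2-SVP the calculation gives -41.7 kcal/mol; the two values lie 1.7 kcal/mol apart, inside the margin.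

How often such an estimate holds was counted on some computed cases of the class; for further cases it may hold less often.

B3LYP-D3(BJ)/def2-SVP puts this step's reaction energy too high: on the same geometries ωB97M-V/def2-TZVP gives -49.5 kcal/mol.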